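I start with what is drawn. The reactant is `C[C:6]1=[CH:8][CH:3](N)[N:2]=[N:1]1`. It is a five-membered ring. C6 carries a methyl group and is double-bonded to C8. C3 carries an amino group and a hydrogen, and it is joined to N2. N2 and N1 are double-bonded to each other, and N1 is joined to C6.

The product is `C[C:6](=[N+:1]=[N-:2])/[CH:8]=[CH:3]/N`. It is an open chain. One ring bond is gone, and I name it: C3-N2 breaks. That is the only bond as drawn that breaks, and none forms. Now the others. C3-C8 rises to a double bond. C6-C8 drops to a single bond. C6-N1 rises to a double bond. N1 now bears a formal positive charge and N2 a formal negative one. The amino group stays on C3, at one end of the new alkene. The methyl group stays on C6, the carbon that holds the two nitrogens.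

At the saddle point the reacting atoms form a ring of five atoms: C3, N2, N1, C6, C8.

The geometries, saddle point and the minima on both sides, were optimised at B3LYP-D3(BJ)/def2-SVP. Any further level is a single point on those structures.

My questions are plain. How high is the barrier for this ring opening? How does the figure differ when another level is named? What does the reaction energy come to at each?

I need a convention before any energy: barriers are counted from the minimum at the reactant end of the path; unless something else is named they are given in electronic energy, in the gas phase, at B3LYP-D3(BJ)/def2-SVP.

At the geometry's own level, the ring opening has a barrier of 25.9 kcal/mol in electronic energy above the minimum at the reactant end of the path at B3LYP-D3(BJ)/def2-SVP in the gas phase. Between the two ends I find a reaction energy of 5.2 kcal/mol in electronic energy between the minima at the two ends of the path at B3LYP-D3(BJ)/def2-SVP in the gas phase.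

I take next the level whose name lacks the dispersion term. It yields a barrier of 26.0 kcal/mol in electronic energy above the minimum at the reactant end of the path at B3LYP/def2-SVP//B3LYP-D3(BJ)/def2-SVP in the gas phase. As for the shift, set against B3LYP-D3(BJ)/def2-SVP, B3LYP/def2-SVP//B3LYP-D3(BJ)/def2-SVP moves the barrier, counted from the minimum at the reactant end of the path, by 0.0 kcal/mol, which counts as about the same, both in electronic energy in the gas phase. Alongside stands a reaction energy of 4.5 kcal/mol in electronic energy between the minima at the two ends of the path at B3LYP/def2-SVP//B3LYP-D3(BJ)/def2-SVP in the gas phase.

Now another name, with another basis set. The single points give a barrier of 35.4 kcal/mol in electronic energy above the minimum at the reactant end of the path at M06-2X/def2-TZVP//B3LYP-D3(BJ)/def2-SVP in the gas phase. Set against B3LYP-D3(BJ)/def2-SVP, M06-2X/def2-TZVP//B3LYP-D3(BJ)/def2-SVP raises the barrier, counted from the minimum at the reactant end of the path, by 9.5 kcal/mol, both in electronic energy in the gas phase. For the two ends the result is a reaction energy of 11.0 kcal/mol in electronic energy between the minima at the two ends of the path at M06-2X/def2-TZVP//B3LYP-D3(BJ)/def2-SVP in the gas phase.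

One level remains. Here the opening of the ring has a barrier of 36.3 kcal/mol in electronic energy above the minimum at the reactant end of the path at ωB97M-V/def2-TZVP//B3LYP-D3(BJ)/def2-SVP in the gas phase. With it comes a reaction energy of 15.2 kcal/mol in electronic energy between the minima at the two ends of the path at ωB97M-V/def2-TZVP//B3LYP-D3(BJ)/def2-SVP in the gas phase. Set against B3LYP-D3(BJ)/def2-SVP, ωB97M-V/def2-TZVP//B3LYP-D3(BJ)/def2-SVP raises the barrier, counted from the minimum at the reactant end of the path, by 10.3 kcal/mol, both in electronic energy in the gas phase.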